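`C#[C:4][C:6](=[O:1])[NH:9]C`

Start with the bonds. O1-C4 forms. C6-C4 breaks. That is the core of the step, and I hold on to it.

The reactant is `C#[C:4][C:6](=[O:1])[NH:9]C`. C6 is the carbonyl carbon. It carries O1 by a double bond, the alkynyl carbon C4, and N9, which bears a hydrogen and a methyl group. The product is `C#[C:4][O+:1]=[C-:6][NH:9]C`. There C4 sits on O1. O1 is drawn with a positive formal charge and C6 with a negative one. N9 stays on C6 throughout. The alkynyl group moves from carbon to the neighbouring oxygen.

Which atoms take part? O1, C4 and C6 form a three-membered ring at the transition state. N9 stands outside that ring, on C6.

My questions. Do the two bonds change together or one after the other? Where on the path does the transition state lie? How high is the barrier?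

I need conventions before I walk. For the energies, the level is B3LYP-D3(BJ)/def2-SVP in the gas phase and the energies are given in electronic energy, unless something else is named; a barrier is counted from the minimum at the reactant end of the path. For the bonds, by bond order is meant the Wiberg bond order in the IAO basis.

Now I walk from the reactant end. I watch two distances: C4 to O1, and C4 to C6. I begin at the start of the stretch, and the calculation finds that at 1% of the stretch of the path in which the bonds change the electronic energy at B3LYP-D3(BJ)/def2-SVP in the gas phase is 69.9 kcal/mol above the minimum at the reactant end of the path, with O1-C4 at 1.76 Å (bond order 0.26), C6-C4 at 1.44 Å (1.07).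

Next I want the top of the path. I keep my eye on the same two distances. In the computed profile, at 43% of that stretch the energy is 93.9 kcal/mol, with O1-C4 at 1.45 Å (bond order 0.76), C6-C4 at 1.59 Å (0.69). Where does the transition state lie? The transition state lies at 43% of the stretch of the path in which the bonds change.

How do the two bonds compare at that spot? O1-C4 is further along than C6-C4 at the transition state.

I move on toward the product end. What is there between C4 and C6 now, and what does C4 have with O1? On this side of the path, at 74% of the stretch of the path in which the bonds change the electronic energy at B3LYP-D3(BJ)/def2-SVP in the gas phase is 86.0 kcal/mol above the minimum at the reactant end of the path, with O1-C4 at 1.35 Å (bond order 0.99), C6-C4 at 1.83 Å (0.26).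

Now the height. The path's own top amounts to a barrier of 93.9 kcal/mol in electronic energy above the minimum at the reactant end of the path at B3LYP-D3(BJ)/def2-SVP in the gas phase. A single-point energy on the same geometries yields a barrier of 95.8 kcal/mol in electronic energy above the minimum at the reactant end of the path at ωB97M-V/def2-TZVP//B3LYP-D3(BJ)/def2-SVP in the gas phase.

One question is left, the sequence of the two bond changes. I mark where each bond crosses its midpoint. On the forming side, O1-C4 is half changed at 28% of the stretch of the path in which the bonds change. On the breaking side, C6-C4 is half changed at 56% of that stretch. As for the sequence, along the path O1-C4 changes before C6-C4.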